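Bonds to make in `c1csc([C:2]#[N+:5][O-:6])c1.CO[C:3]#[CH:4]>>CO[c:3]1[c:2](-c2cccs2)[n:5][o:6][cH:4]1`: C2-C3 and O6-C4. Nothing is drawn as breaking. C2 carries the thiophene ring, C3 the methoxy group and C4 its hydrogen. So C2-C3 joins the carbon bearing the thiophene ring to the carbon bearing the methoxy group, and O6-C4 joins the oxygen to the carbon with the hydrogen. C2-N5 and C3-C4 are drawn as triple bonds on the left and stand inside the new ring on the right. At the transition state the reacting atoms form a ring of five.

As drawn, from left to right, this step is a 1,3-dipolar cycloaddition of a nitrile oxide to an alkyne.

Three questions for these notes. How high is the barrier of this one saddle point? From which starting point is that height counted? And what happens to the number when the structures stay and the method changes?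

Convention from here on: unless the sentence names something else, read every energy as electronic energy at ωB97M-V/def2-TZVP on geometries from B3LYP-D3(BJ)/def2-SVP in the gas phase and every barrier as measured from the separated molecules. The climb to the saddle point comes out as a barrier of 15.9 kcal/mol at ωB97M-V/def2-TZVP//B3LYP-D3(BJ)/def2-SVP in the gas phase, in electronic energy, above the separated molecules.

Back to the second question: the same saddle point also carries a barrier of 20.9 kcal/mol at ωB97M-V/def2-TZVP//B3LYP-D3(BJ)/def2-SVP in the gas phase, in electronic energy, above the complex of the two partners. One saddle point, two heights, and each one needs its zero named.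

The gap between the two zeros can also be read with the method that made the geometries. Counted from the complex of the two partners the barrier in electronic energy at B3LYP-D3(BJ)/def2-SVP in the gas phase is 6.6 kcal/mol higher than counted from the separated molecules. The depth of the complex is no sharp number here: in a double-zeta basis close partners borrow each other's basis functions, and that lowers both the complex and the transition state by a few kcal/mol against the separated molecules.

On to the method question, with five entries to line up. Keeping the structures of the saddle point and of the minima on both sides as B3LYP-D3(BJ)/def2-SVP gave them, the barrier in electronic energy above the separated molecules in the gas phase is 11.8 kcal/mol at B3LYP-D3(BJ)/def2-SVP, 15.8 kcal/mol at B3LYP/6-31G(d), 19.6 kcal/mol at M06-2X/def2-TZVP, 16.0 kcal/mol at ωB97X-D/def2-SVP and 15.9 kcal/mol at ωB97M-V/def2-TZVP. Three shifts against the method of the geometries go in these notes as well. In electronic energy in the gas phase, the change from B3LYP-D3(BJ)/def2-SVP to B3LYP/6-31G(d)//B3LYP-D3(BJ)/def2-SVP raises the barrier, counted from the separated molecules, by 4.0 kcal/mol. For the next one, in electronic energy in the gas phase, the change from B3LYP-D3(BJ)/def2-SVP to M06-2X/def2-TZVP//B3LYP-D3(BJ)/def2-SVP raises the barrier, counted from the separated molecules, by 7.8 kcal/mol. And for the third, in electronic energy in the gas phase, the change from B3LYP-D3(BJ)/def2-SVP to ωB97X-D/def2-SVP//B3LYP-D3(BJ)/def2-SVP raises the barrier, counted from the separated molecules, by 4.2 kcal/mol.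

Where does the step lead? The product is `CO[c:3]1[cH:4][o:6][n:5][c:2]1-c1cccs1`, with the ring of five closed, C2 bearing the thiophene ring and C3 the methoxy group. The step has a -77.1 kcal/mol reaction energy at B3LYP-D3(BJ)/def2-SVP in the gas phase, in electronic energy, between the minima at the two ends of the path. The path shows a -82.7 kcal/mol reaction energy at ωB97M-V/def2-TZVP//B3LYP-D3(BJ)/def2-SVP in the gas phase, in electronic energy, between the minima at the two ends of the path.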